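Look at what you have on the board. One partner in both reactions is `C[C:3](C)=[N+:2]=[N-:7]`, with two methyl groups on C3 and with N7 as the terminal nitrogen. The other partner is a terminal alkyne, and you have two of them: `[CH:6]#[C:5]CN(C)C(C)=O` and `[CH:6]#[C:5]CC1OCCO1`. Which groups touch the triple bond? C6 carries a hydrogen and C5 carries a methylene, and that much is common to both. Here is the first reaction as drawn: `C[C:3](C)=[N+:2]=[N-:7].CC(=O)N(C)C[C:5]#[CH:6]>>CC(=O)N(C)C[C:5]1=[CH:6][N:7]=[N:2][C:3]1(C)C`. The second one is `C[C:3](C)=[N+:2]=[N-:7].C1COC(C[C:5]#[CH:6])O1>>C[C:3]1(C)[N:2]=[N:7][CH:6]=[C:5]1CC1OCCO1`. C3-C5 forms and N7-C6 forms, so a ring of five atoms closes.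

Where is the change? It stands on that methylene. In one alkyne the methylene bears the nitrogen of the acetyl(methyl)amino group. In the other it bears the ring carbon of the 1,3-dioxolan-2-yl group, and that carbon has two oxygens on it. So the varied group sits further off, with a saturated carbon between it and C5.

What would you expect from the structures alone? The forecaster reasoned that neither group can conjugate with the alkyne. It expected the effects on the alkyne to be small and of similar size. The forecaster reasoned that the acetyl(methyl)amino group should pull slightly more electron density from the alkyne. That alkyne should then be a marginally better partner for the diazo carbon. The forecaster expected the two barriers to come out about the same, and it guessed that the acetyl(methyl)amino member would nominally have the lower one.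

Here the level is ωB97M-V/def2-TZVP//B3LYP-D3(BJ)/def2-SVP in the gas phase, energies are told in electronic energy and a barrier is measured from the separated molecules, save where something else is named. Start with the order of the two barriers. The blind forecast that the two barriers would come out about the same does not hold: the barrier in electronic energy above the separated molecules at ωB97M-V/def2-TZVP//B3LYP-D3(BJ)/def2-SVP in the gas phase for the 1,3-dioxolan-2-yl member, 13.5 kcal/mol, is higher than that for the acetyl(methyl)amino member, 10.4 kcal/mol. As for the gap, the blind forecast of 0.5 kcal/mol for the gap between the two barriers in electronic energy above the separated molecules at ωB97M-V/def2-TZVP//B3LYP-D3(BJ)/def2-SVP in the gas phase came out 2.6 kcal/mol too small. Swap one group for the other in the structure, and the barrier in electronic energy above the separated molecules at ωB97M-V/def2-TZVP//B3LYP-D3(BJ)/def2-SVP in the gas phase of the 1,3-dioxolan-2-yl member lies 3.1 kcal/mol above that of the acetyl(methyl)amino member.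

Now open the two transition states. By bond order is meant the Wiberg bond order in the IAO basis, by charge the IAO charge, at B3LYP-D3(BJ)/def2-SVP. Where do they stand on the path? The transition state is early in both members. The changed group hangs on the methylene of C5. The bond to ask about next is C3-C5, then N7-C6. What do you see there? At the transition state of the acetyl(methyl)amino member, C3-C5 and N7-C6 are about equally far along. Now put the two members side by side. The two members are about the same in the C3-C5 distance, the N7-C6 distance, the charge on C3, the charge on N7 and the charge on C6, all at the transition state.

That leaves you with C5 itself, the atom that holds the methylene. The calculation puts -0.10 e on C5 at the transition state of the acetyl(methyl)amino member, beside -0.08 e on C5 at the transition state of the 1,3-dioxolan-2-yl member.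

Where does the step end? The reaction energy in electronic energy between the separate, relaxed molecules of the two sides at ωB97M-V/def2-TZVP//B3LYP-D3(BJ)/def2-SVP in the gas phase for the acetyl(methyl)amino member, -63.1 kcal/mol, is lower than that for the 1,3-dioxolan-2-yl member, -60.5 kcal/mol. And the two barriers from the geometry optimisation itself? The barrier in electronic energy above the separated molecules at B3LYP-D3(BJ)/def2-SVP in the gas phase for the 1,3-dioxolan-2-yl member, 10.8 kcal/mol, is higher than that for the acetyl(methyl)amino member, 6.7 kcal/mol.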